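Look at the groups around the carbonyl carbon in this reaction, as you have it drawn: `C[SiH:9](C)[C:6](c1cccc(C#N)c1)=[O:1]>>C[SiH:9](C)[O:1][C:6]c1cccc(C#N)c1`. The step drawn here, read from left to right, is a 1,2-shift of silicon from carbon to oxygen in an acylsilane. What sits on C6 in the reactant? You find three neighbours: O1 through a double bond, the silicon Si9, and a carbon of an aromatic ring. That ring is a benzene ring with a cyano group in the meta position, counted from the ring carbon that carries C6. And what does Si9 carry? It has two methyl groups, one hydrogen and C6, which makes four neighbours in all. C6 is the one partner of O1 here, and you will see that Si9 and O1 are both bonded to C6 and have no bond to each other. Now the right side: what molecule is that? It is a siloxycarbene, in which O1 stands between Si9 and C6. C6 has two neighbours there, O1 and the ring carbon, and no third group. Neither structure carries a formal charge. Which bond is new on the product side? Si9-O1 forms. Which one is gone? Si9-C6 breaks, as silicon passes from carbon to oxygen. And C6-O1, drawn double on the left, drops to a single bond on the right.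

The geometries come from B3LYP-D3(BJ)/def2-SVP and stay the same at both levels; reaction energies are differences between the reactant and the product, each at its lowest located minimum; electronic energies in the gas phase are used throughout. For this step the calculation gives a reaction energy of 30.5 kcal/mol at B3LYP-D3(BJ)/def2-SVP and of 24.0 kcal/mol at ωB97M-V/def2-TZVP: a shift of -6.5 kcal/mol. For this class (105 counted steps), shifts run from -6.9 kcal/mol to -6.3 kcal/mol in eight cases of ten, with a median of -6.6 kcal/mol; this step is among those counted and lies inside that span. On a further step of the class, take 6.6 kcal/mol off the value at B3LYP-D3(BJ)/def2-SVP, and the result estimates that step's reaction energy at ωB97M-V/def2-TZVP, with a margin of 0.3 kcal/mol (how far that span reaches from its median); that margin is on the change of level alone. Applied to this step, the rule turns 30.5 kcal/mol into 23.9 kcal/mol (less 6.6 kcal/mol), against 24.0 kcal/mol at ωB97M-V/def2-TZVP, 0.1 kcal/mol away, inside the margin.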